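Look at the left side of `NC(=O)[c:3]1[cH:8][cH:4][cH:12][c:10]([O:11][CH2:9][CH:7]=[CH2:13])[cH:6]1>>NC(=O)[C:3]1=[CH:6][C:10](=[O:11])[C@H:12]([CH2:13][CH:7]=[CH2:9])[CH:4]=[CH:8]1`. On the benzene ring, C10 carries the oxygen O11, and O11 carries the allyl chain: C9 is its methylene carbon, and C7 and C13 are the two carbons of its double bond, with C13 at the open end. C3 carries the carboxamide group. What stands next to C10? Two ring carbons, C6 and C12, each with a hydrogen. C6 lies between C10 and C3, while C12 stands across the ring from C3, and C4 and C8 complete the ring.

Now walk along the atoms from C12: C12, C10, O11, C9, C7, C13. That is a chain of six atoms, with the allyl double bond at one end and a ring bond at the other. What does the right side do with this chain? It joins the two ends: C12-C13 forms. And where does the chain give way? In its middle: O11-C9 breaks. So the allyl group has left the oxygen and now stands on carbon, attached through the atom that was its open end. Inside the allyl unit, C9-C7 rises to a double bond and C7-C13 drops to a single bond, and C9 is now the open end.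

What has become of the ring? C12 now carries both its hydrogen and the allyl group, so it is a saturated stereogenic carbon, and the six-membered ring is a benzene ring no longer. O11 stays on C10, where C10-O11 rises to a double bond and gives a ketone. The two remaining ring double bonds stand at C4-C8 and C3-C6, with the carboxamide group still on C3.

At the saddle point, C12, C10, O11, C9, C7 and C13 form a six-membered ring in a chair shape, and the bonds changing at C3, C4, C6 and C8 lie outside it. How high is that saddle point?

No structure was relaxed in a solvent: each number there rests on single points at the gas-phase geometries and is set against the gas phase; energies are electronic, at B3LYP-D3(BJ)/def2-SVP, the barrier counted from the minimum at the reactant end of the path; 0.5 kcal/mol or less counts as about the same. The calculation gives this rearrangement a barrier of 33.7 kcal/mol in the gas phase. For acetonitrile, the conductor-like model lowers the barrier by 1.2 kcal/mol; SMD lowers it by 0.8 kcal/mol. For toluene, the conductor-like model lowers the barrier by 0.7 kcal/mol; SMD lowers it by 0.5 kcal/mol: the second counts as about the same as in the gas phase. Between the two solvents in the conductor-like model the barrier differs by 0.5 kcal/mol, which counts as about the same. By charge is meant the IAO charge. The labelled atoms are the six ring carbons C3, C4, C6, C8, C10 and C12, the oxygen O11 and the allyl carbons C7, C9 and C13: C12-C13 forms, O11-C9 breaks, C10-O11, C9-C7, C4-C8 and C3-C6 each rise to a double bond, and C7-C13, C12-C10, C12-C4, C3-C8 and C10-C6 each drop to a single bond. The labelled atoms bear 0.21 e more charge, whatever its sign, at the transition state than at the reactant end of the path. Of every 100 steps computed alike whose labelled atoms bear over 0.10 e more charge, signs aside, at the transition state, acetonitrile in the conductor-like model lowers the barrier in 64, leaves it about the same in 20 and raises it in 16: this step is one of the 64 with the lower barrier; in SMD acetonitrile lowers this step's barrier.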